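Here is the reaction as drawn, and you begin by reading what sits at the two atoms that join: `CCOC(=O)[C:1](/[CH:7]=[CH:8]\[CH:2]=[CH:5]\C)=[C:9]=O>>CCOC(=O)[C:1]1=[CH:7][CH:8]=[CH:2][C@@H:5](C)[C:9]1=O`. The step drawn here, read from left to right, is a six-electron ring closure of a dienylketene to a cyclohexa-2,4-dienone. What do you find at those atoms? C9 is the central carbon of the ketene, doubly bonded to oxygen on one side and to C1 on the other. C1 bears the ethyl ester group and a chain of four carbons, C7, C8, C2 and C5, with double bonds at C7-C8 and C2-C5. C5 stands at the end of that chain and carries one hydrogen and a methyl group. Which bonds change? C9-C5 forms. C9-C1 drops to a single bond, and C1-C7 rises to a double bond. C7-C8 drops to a single bond, C8-C2 rises to a double bond, and C2-C5 drops to a single bond. What is new in the product? It has a six-membered carbon ring, in which C9 is a ketone carbon joined to C1 and C5, and C5 is a saturated ring carbon bearing its hydrogen and methyl group. Gas phase, electronic energies, barriers from the reactant at its lowest located minimum; the geometries come from B3LYP-D3(BJ)/def2-SVP. From B3LYP-D3(BJ)/def2-SVP to B3LYP-D3(BJ)/def2-TZVP this step's barrier goes from 9.9 kcal/mol to 11.5 kcal/mol: by +1.6 kcal/mol. For that change the class's median is +1.3 kcal/mol over 115 steps computed alike; eight of ten lie between +0.9 kcal/mol and +1.8 kcal/mol; this step lies inside that span. An estimate for a next step of the class computed alike: its barrier at B3LYP-D3(BJ)/def2-SVP and the class's median on top, 0.5 kcal/mol either way, for the barrier at B3LYP-D3(BJ)/def2-TZVP; eight of ten or more of the counted steps bear that out. This step's own two misses: 1.6 kcal/mol with nothing added, 0.3 kcal/mol with the median added (11.2 kcal/mol against 11.5 kcal/mol); the second is within the allowance. This step is one of the 115 steps counted.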